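`C/[C:3](c1cccc(C(F)(F)F)c1)=[S+:6]\[O-:4].CC(=O)[C:5]#[CH:2]`

The ring in which the bonds change has five atoms: C3, S6 and O4 from one partner, C2 and C5 from the other. The reaction as drawn is `C/[C:3](c1cccc(C(F)(F)F)c1)=[S+:6]\[O-:4].CC(=O)[C:5]#[CH:2]>>CC(=O)[C:5]1=[CH:2][C@:3](C)(c2cccc(C(F)(F)F)c2)[S:6][O:4]1`. As drawn, from left to right, this step is a 1,3-dipolar cycloaddition of a sulfine (a thiocarbonyl oxide) to an alkyne.

In the sulfine `C/[C:3](=[S+:6]\[O-:4])c1cccc(C(F)(F)F)c1`, C3 carries a methyl group and a benzene ring with a trifluoromethyl group at its meta position. C3 is doubly bonded to S6, S6 bears a formal positive charge, and O4, bonded to S6, bears a formal negative charge. In the alkyne `[CH:2]#[C:5]C(C)=O`, C2 is the terminal carbon with its hydrogen, and C5 is the inner carbon, which carries the acetyl group. C2 and C5 are joined by a triple bond.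

In the product `CC(=O)[C:5]1=[CH:2][C@:3](C)(c2cccc(C(F)(F)F)c2)[S:6][O:4]1` the ring runs from C3 to C2, on to C5, O4 and S6, and back to C3. The methyl group and the benzene ring stay on C3, and the acetyl group stays on C5. Two bonds form, C3-C2 and O4-C5. C3-S6 drops to a single bond. C2-C5, a triple bond in the alkyne, is a double bond in the product. S6-O4 is drawn as a single bond on both sides.

In what follows, the level is B3LYP-D3(BJ)/def2-SVP in the gas phase and the energies are given in electronic energy, unless something else is named; a barrier is counted from the complex of the two partners. Bond orders are Wiberg bond orders in the IAO basis and charges are IAO charges.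

Where does the transition state lie on the way from the two partners to the ring? The transition state comes at 36% of the stretch of the path in which the bonds change. Judged by how far the bond changes have come, the transition state is early. The bonds to look at there are the new ones: C3-C2, between the carbon with the methyl group and the terminal carbon of the alkyne, and O4-C5, between the oxygen and the carbon with the acetyl group. At 36% of the stretch of the path in which the bonds change the electronic energy at B3LYP-D3(BJ)/def2-SVP in the gas phase is 18.6 kcal/mol above the complex of the two partners, with C3-C2 at 2.09 Å (bond order 0.41), O4-C5 at 2.28 Å (0.24).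

How high is the transition state? The calculation gives a barrier of 18.6 kcal/mol in electronic energy above the complex of the two partners at B3LYP-D3(BJ)/def2-SVP in the gas phase. Beside it stands a barrier of 25.1 kcal/mol in electronic energy above the complex of the two partners at ωB97M-V/def2-TZVP//B3LYP-D3(BJ)/def2-SVP in the gas phase.

Do the two new bonds, C3-C2 and O4-C5, change together or one after the other? Along the path C3-C2 changes before O4-C5. C3-C2 is half changed at 41% of the stretch of the path in which the bonds change. O4-C5 is half changed at 61% of that stretch.

In how many stages does the path run? The path runs in one stage.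

Again the atoms to watch are C3 and C2 in one new bond, O4 and C5 in the other. At 77% of the stretch of the path in which the bonds change the electronic energy at B3LYP-D3(BJ)/def2-SVP in the gas phase is 8.7 kcal/mol below the complex of the two partners, with C3-C2 at 1.61 Å (bond order 0.92), O4-C5 at 1.79 Å (0.74). The point at 77% of that stretch is not the path's end: its energy stands 42.5 kcal/mol above the minimum at the product end of the path. The step has a reaction energy in electronic energy between the minima at the two ends of the path at B3LYP-D3(BJ)/def2-SVP in the gas phase that comes to -51.2 kcal/mol. The def2-SVP basis is too small for the bonds of oxidised sulfur. B3LYP-D3(BJ)/def2-SVP puts this step's reaction energy too low: on the same geometries ωB97M-V/def2-TZVP gives -44.6 kcal/mol.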